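Which groups sit on the reacting atoms? The reaction as drawn is `C/[C:5](c1cccc([N+](=O)[O-])c1)=[S+:7]\[O-:9].CC(=O)[C:3]#[CH:2]>>CC(=O)[C:3]1=[CH:2][O:9][S:7][C@@:5]1(C)c1cccc([N+](=O)[O-])c1`.

In the left-hand reactant, C5 carries a methyl group and a phenyl ring with a nitro group in the meta position, and a double bond joins C5 to S7. S7 bears a formal positive charge and is singly bonded to O9, which bears a formal negative charge. The chain C5, S7, O9 is three atoms long, and its two ends are C5 and O9. In the right-hand reactant, a triple bond joins C3 to C2. C3 carries an acetyl group, and C2 carries one hydrogen.

Which ends meet? The product is `CC(=O)[C:3]1=[CH:2][O:9][S:7][C@@:5]1(C)c1cccc([N+](=O)[O-])c1`. In it C5 is bonded to C3 and O9 is bonded to C2, so the alkyne carbon with the acetyl group ends up on the carbon with the methyl group and the aryl ring, and the alkyne carbon with the hydrogen ends up on oxygen.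

What does the product look like around the new bonds? It holds a five-membered ring of C3, C2, O9, S7 and C5. A double bond joins C3 and C2, and a single bond joins C5 and S7. C5 now has four neighbours: the methyl carbon, the aryl carbon, S7 and C3. It is drawn as a stereocentre. The formal charges on S7 and O9 are gone from the drawing. The acetyl group stays on C3, and the hydrogen stays on C2.

What shape does the path pass through? At the saddle point the reacting atoms form a ring of five atoms.

How high is that saddle point? No structure was relaxed in a solvent: each number there rests on single points at the gas-phase geometries and is set against the gas phase; energies are electronic, at B3LYP-D3(BJ)/def2-SVP, the barrier counted from the complex of the two partners; 0.5 kcal/mol or less counts as about the same. For the passage through it the calculation finds a barrier of 15.5 kcal/mol in the gas phase. In the conductor-like model acetonitrile raises the barrier by 0.3 kcal/mol and toluene raises it by 0.2 kcal/mol: both count as about the same as in the gas phase. In SMD acetonitrile leaves the barrier unchanged to the tenth of a kcal/mol and toluene lowers it by 0.2 kcal/mol: both count as about the same as in the gas phase. For each solvent the two continuum models, the conductor-like one and SMD, give barriers within 0.5 kcal/mol of each other.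

Which atoms does this step touch? The charges are IAO charges. The labelled atoms are C5, the carbon with the methyl group and the aryl ring, S7 and O9, the sulfur and the oxygen bonded to it, and C3 and C2, the two alkyne carbons: C5-C3 and O9-C2 form, C5-S7 drops to a single bond, and C3-C2 drops to a double bond. At the transition state the labelled atoms bear 0.49 e less charge, signs aside, than at the reactant end of the path. In every 100 steps computed alike whose labelled atoms bear over 0.10 e less charge, signs aside, at the transition state, acetonitrile in the conductor-like model lowers the barrier in 31, raises it in 34 and leaves it about the same in 35: this step belongs to the 35 with about the same barrier; in SMD acetonitrile leaves this step's barrier about the same. A basis as small as def2-SVP describes oxidised sulfur poorly. On the same geometries the more reliable ωB97M-V/def2-TZVP gives this step a gas-phase barrier of 24.0 kcal/mol.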